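The bonds to be made, and those that only change order, are read from the reaction as drawn: `C[c:4]1[n:3][n:6][cH:5][n:10][n:8]1.C[C:1](C(F)(F)F)=[CH2:7]>>C[C@@:4]12[N:3]=[N:6][C@@H:5]([N:10]=[N:8]1)[C@:1](C)(C(F)(F)F)[CH2:7]2`. As drawn, from left to right, this step is a Diels-Alder reaction of an azine with an alkene.

C4-C7 and C5-C1 are the two bonds that form. They join two molecules of quite different make-up. The azine is a tetrazine, a six-membered ring of four nitrogen atoms and two carbon atoms, running C4, N3, N6, C5, N10, N8. C4 carries a methyl group and C5 carries a hydrogen, and each of these carbons has two ring nitrogens as neighbours: N3 and N8 at C4, N6 and N10 at C5. The alkene has two different ends. C7 is a methylene end with two hydrogens, while C1 bears a methyl group and a trifluoromethyl group and no hydrogen. As drawn, the methyl-bearing ring carbon C4 bonds to the methylene end, and the hydrogen-bearing ring carbon C5 bonds to the carbon that holds the trifluoromethyl group.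

In the same step, C7-C1 drops to a single bond. C4-N3, C4-N8, N6-C5 and N10-C5 each drop to a single bond, and N3-N6 and N8-N10 each rise to a double bond. No bond is marked as breaking: every other change is one of order.

The new feature of the product is its bicyclic skeleton. C4 and C5 are now bridgeheads, linked by three two-atom bridges: N3-N6, N8-N10 and C7-C1. C1 now bears four carbon neighbours.

Counted from the separated molecules: electronic energies, gas phase, geometries from B3LYP-D3(BJ)/def2-SVP throughout. This step's barrier is 12.0 kcal/mol at B3LYP-D3(BJ)/def2-SVP and 16.4 kcal/mol at ωB97M-V/def2-TZVP: it moves by +4.4 kcal/mol. That move has a median of +4.2 kcal/mol in its class (221 steps computed alike) and runs from +3.2 kcal/mol to +6.0 kcal/mol in eight of ten: this step lies inside that span. What to allow for on a next step of this class computed alike: 1.8 kcal/mol around the barrier at B3LYP-D3(BJ)/def2-SVP with the class's median added, as in eight of ten or more of these steps. This step's own sum, 16.2 kcal/mol, misses its barrier at ωB97M-V/def2-TZVP by 0.2 kcal/mol: within the allowance.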